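What is asked: how far along its path does the saddle point of this step lie, and where does it stand among the steps of its own class?

We begin at the reactant end of the path, before any bond has started to change. The reaction as drawn is `O=[c:6]1[o:3][n:8][c:4](-[c:5]2ccc(-c3ccccc3F)nc2)[o:9]1>>O=[C:6]=[O:3].Fc1ccccc1-c1cc[c:5]([N:8]=[C:4]=[O:9])cn1`. The step drawn here, read from left to right, is a loss of carbon dioxide from a dioxazolone to an isocyanate (the Lossen type).

The reactant `O=[c:6]1[o:3][n:8][c:4](-[c:5]2ccc(-c3ccccc3F)nc2)[o:9]1` is a neutral molecule built from three rings. The dioxazolone is a five-membered ring of two carbons, two oxygens and one nitrogen. Read round from the carbonyl carbon C6, this ring runs through O3, N8, C4 and O9 and back to C6. C6 thus stands between two ring oxygens and also carries the carbonyl oxygen, which has no label. N8 bears no substituent of its own: its two neighbours are O3 and C4. C4 stands between N8 and O9, and its third neighbour is C5, a carbon of a pyridine ring. On one side of C5, a single ring carbon bearing hydrogen separates it from the pyridine nitrogen. The pyridine carbon para to C5 carries a fluorophenyl group. The fluorine stands on the phenyl carbon next to the one that joins the two aryl rings, and no labelled atom bears it.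

The account of the bonds is short: one bond forms and three break. C5-N8 forms, and C5-C4 breaks, so the pyridine ring passes from carbon C4 to nitrogen N8. N8-O3 breaks, and C6-O9 breaks. These two cuts open the dioxazolone and free C6, O3 and the carbonyl oxygen as `O=[C:6]=[O:3]`. O3-C6 rises to a double bond. C4-O9 rises to a double bond as well. The other product is the isocyanate `[O:9]=[C:4]=[N:8][c:5]1ccc(-c2ccccc2F)nc1`, in which N8 stands between C5 and C4, and C4 is bonded to O9. The pyridine and phenyl rings pass into this product with their substituents in place, save that C5 now bears nitrogen where the reactant has carbon.

A bond's progress is the share made of its change in Wiberg bond order from end to end of the path; the energies, electronic, in the gas phase, at B3LYP-D3(BJ)/def2-SVP, count from the minimum at the reactant end of the path. This step's barrier is 41.8 kcal/mol and its reaction energy -46.3 kcal/mol. At the saddle point C5-N8 measures 2.14 Å (bond order 0.17), C5-C4 measures 1.52 Å (bond order 0.86), N8-O3 measures 1.93 Å (bond order 0.35) and C6-O9 measures 2.12 Å (bond order 0.20). 45%: so far, on the mean, the four forming and breaking bonds have come at the saddle point; over 65 steps of the class, computed alike, the median is 45%, and the middle eight tenths run from 44% to 46%: this step lies at that median. Cut in two at their median reaction energy, -46.0 kcal/mol, these steps stand so: the more downhill half has its saddle points at a median of 45%, the other half at 46%: within a point of each other: in this class the two halves do not part; this step is of the more downhill half. Beside two other classes computed alike, from the most downhill on, each with its median reaction energy and the median of how far the bonds have come at its saddle points: this step's own class, 65 steps: -46.0 kcal/mol, 45%; 43 steps of the kind a retro-Diels-Alder loss of an alkene from a bicyclooctadiene to an arene: -10.3 kcal/mol, 50%; 143 steps of the kind a [2+2] cycloreversion of a beta-lactone to a ketene and a carbonyl compound: +25.4 kcal/mol, 62%. A next step of this step's class has one point to allow for around the class's median: eight of ten or more of its steps keep within that.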